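`CCC[C@@:6]1(C)[CH2:8][C:1](=O)[O:2]1>>CCC[C:6](C)=[CH2:8].O=[C:1]=[O:2]`

`C[C@@:6]1(c2cccc(Cl)c2)[CH2:8][C:1](=O)[O:2]1>>C[C:6](c1cccc(Cl)c1)=[CH2:8].O=[C:1]=[O:2]`

Read from left to right, both reactions drawn here are of one class: each is a loss of carbon dioxide from a beta-lactone ([2+2] cycloreversion to an alkene).

What stays the same in both reactions is a four-membered ring of three carbons and one oxygen, with a carbonyl group in the ring and a methyl group on the ring carbon bonded to the ring oxygen. By the labels, the ring runs C6, C8, C1, O2 and back to C6: C6 is the quaternary carbon, C8 a methylene carbon, C1 the carbonyl carbon and O2 the ring oxygen. In both reactions two bonds break, C8-C1 and C6-O2, and no bond forms between atoms that were apart. C8-C6 rises to a double bond, and O2-C1 rises to a double bond. One group is changed, and it stands directly on C6, a reacting atom. In the propyl member, C6 bears an open chain of three carbons. In the 3-chlorophenyl member, C6 bears a benzene ring, with chlorine at the meta position of that ring, further off from the reacting atoms. The products of each reaction are carbon dioxide, built from C1 and its two oxygens, and an alkene with a methylene end at C8 and, at C6, the methyl group and the varied group.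

Which barrier is the lower is said only for gaps over 1.0 kcal/mol; every barrier below is computed at B3LYP-D3(BJ)/def2-SVP in the gas phase; the zero of both barriers is the reactant at its lowest located minimum; the geometries come from B3LYP-D3(BJ)/def2-SVP for both kinds of energy, the harmonic frequencies from the same level; 298.15 K and 1 atm, ideal gas, are the conditions of the free energies.

In electronic energy the calculation gives 33.5 kcal/mol for the propyl member and 31.5 kcal/mol for the 3-chlorophenyl member; the 3-chlorophenyl member's is the lower by 2.0 kcal/mol.

The barriers in free energy are 30.0 kcal/mol for the propyl member and 28.9 kcal/mol for the 3-chlorophenyl member: the two lie 1.1 kcal/mol apart, and the 3-chlorophenyl member has the lower barrier.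

From electronic energy to free energy the propyl member's barrier moves by -3.5 kcal/mol and the 3-chlorophenyl member's by -2.6 kcal/mol; the gap between the two, counted as the 3-chlorophenyl member's barrier less the propyl member's, changes from -2.0 kcal/mol to -1.1 kcal/mol, by 0.9 kcal/mol.

Over 196 counted pairs, made of 106 reactions of this class, the sizes of the moves have these medians: 3.1 kcal/mol for a barrier, 0.3 kcal/mol for a gap; for eight of ten gaps the move is 0.7 kcal/mol or less; the order that is called in electronic energy, in 151 pairs, stands in free energy in 142, is turned round in none and is too close to call in 9; the count takes in this pair too.

Turning to a further pair of the class, the gap in free energy is usually found within 0.7 kcal/mol of the gap in electronic energy; against a gap's 0.3 kcal/mol, a barrier's own median move is 3.1 kcal/mol: twice as much or more; what is counted is what the change of the kind of energy does to a pair's gap, not the error of the harmonic treatment.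

The gap of this pair moves by 0.9 kcal/mol, which lies beyond the 0.7 kcal/mol that covers eight cases of ten; and the order stands: the lower barrier is the 3-chlorophenyl member's in electronic energy and in free energy.

How often such an estimate holds was counted on some computed cases of the class; for further cases it may hold less often.

Outside that comparison, on the same geometries, the more reliable ωB97M-V/def2-TZVP gives electronic barriers of 38.0 kcal/mol for the propyl member and 38.2 kcal/mol for the 3-chlorophenyl member. By those values the two barriers are too close to rank. In free energy, by the same corrections as above, they become 34.5 kcal/mol for the propyl member and 35.6 kcal/mol for the 3-chlorophenyl member, so there the propyl member has the lower barrier, the reverse of the order found above.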